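`CC[N:9](C)[O:8][CH:5](C)C`

Does C5-N9 form and C5-O8 break in `CC[N:9](C)[O:8][CH:5](C)C>>CC[N+:9](C)([O-:8])[CH:5](C)C`, and what correction and what margin belong to the barrier of this step?

A carbon-nitrogen bond forms and a carbon-oxygen bond breaks: this step and the other members of its class, steps that start from one molecule, taken from two public data sets and computed anew, share this pattern of bonds. Of a structure only the changing bonds, and which of them have an atom in common, decide on membership; 10 non-hydrogen atoms is the largest member's size.

The reactant is one open-chain molecule of eight non-hydrogen atoms: six carbons, one nitrogen and one oxygen. It is a hydroxylamine whose oxygen carries an alkyl group, and it bears no formal charge. N9 is a neutral nitrogen with a lone pair and three single bonds: one to the methylene carbon of an ethyl group, one to a methyl group and one to O8. O8 is a neutral oxygen with two single bonds, one to N9 and one to C5. C5 is a secondary carbon: besides O8 it bears two methyl groups and one hydrogen, and with these it makes up an isopropyl group on the oxygen. The three labelled atoms form a chain with O8 in the middle and with N9 and C5 at its ends. The bond that forms joins those two ends, and the two bonds that change have C5 in common. The product is a tertiary amine oxide and an isomer of the reactant: N9 now bears the isopropyl group through C5 and a formal positive charge, and O8, bound to N9 alone, bears a formal negative charge. N9 thereby carries four different groups.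

One level throughout, B3LYP-D3(BJ)/def2-SVP, geometries and harmonic frequencies included; 298.15 K, an ideal gas at 1 atm; in this class one molecule passes through the saddle point; each barrier is taken from the minimum at the reactant end of the path. Zero-point energy, thermal enthalpy and entropy all change on the way up; the first two changes, and minus the temperature times the third, make the electronic barrier a free energy of activation. A correction of -1.3 kcal/mol leads from this step's barrier of 73.2 kcal/mol in electronic energy to 71.9 kcal/mol in free energy. Among 111 steps of this class the correction runs from -2.4 kcal/mol to -0.5 kcal/mol in four cases of five, with -1.6 kcal/mol as its median; the step told here lies inside that range. The rule to carry over: electronic barrier less 1.6 kcal/mol gives the barrier in free energy, within 1.1 kcal/mol for at least four in five counted steps. Here: 71.6 kcal/mol with the median correction, 71.9 kcal/mol by the calculation: 0.3 kcal/mol apart, inside the margin.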